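Which bonds have to be made and broken in `COC(=O)[C:5]#[N+:3][N-:2]C.C[C:7]#[C:9]Br>>COC(=O)[c:5]1[n:3][n:2](C)[c:9](Br)[c:7]1C`, and what barrier does this step have in two kinds of calculation, set beside the others of its class?

As drawn, from left to right, this step is a 1,3-dipolar cycloaddition of a nitrile imine to an alkyne.

Two bonds have to be made, C5-C7 and N2-C9, and none has to be broken outright. The C5-N3 and C7-C9 bonds are triple bonds in the reactants, and neither stays a triple bond in the product.

The nitrile imine, `C[N-:2][N+:3]#[C:5]C(=O)OC`, offers a chain of three reacting atoms: C5, N3 and N2. C5 bears the methyl ester group through its carbonyl carbon and is joined by its triple bond to N3. N3 carries the formal positive charge and has only C5 and N2 as neighbours. N2 carries the formal negative charge and bears a methyl group.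

The alkyne, `C[C:7]#[C:9]Br`, offers two reacting atoms, C7 and C9. C7 bears a methyl group, and C9 bears bromine.

The ends of the chain are the atoms that take new partners: C5 pairs with C7, and N2 pairs with C9. N3 stands between them and takes no new partner, and N3 and N2 stay bonded to each other.

In `COC(=O)[c:5]1[n:3][n:2](C)[c:9](Br)[c:7]1C` the formal charges are gone and a five-membered ring of C5, N3, N2, C9 and C7 is new. The ring keeps the ester group on C5, a methyl group on N2, bromine on C9 and a methyl group on C7, while N3 bears no substituent.

Geometries from B3LYP-D3(BJ)/def2-SVP; on them electronic energies in the gas phase, barriers from the separated molecules. The barrier of this step: 5.9 kcal/mol at B3LYP-D3(BJ)/def2-SVP; 8.8 kcal/mol at B3LYP-D3(BJ)/def2-TZVP; the move, +2.9 kcal/mol. The 103 steps of its class computed alike show +2.5 kcal/mol in the median for that change, eight of ten between +2.0 kcal/mol and +3.6 kcal/mol: this step lies inside that span. A next step of this class computed alike: its barrier at B3LYP-D3(BJ)/def2-SVP plus the class's median, give or take 1.1 kcal/mol, is what to expect at B3LYP-D3(BJ)/def2-TZVP: it held in eight of ten or more of these steps. For this step the sum is 8.4 kcal/mol and the barrier at B3LYP-D3(BJ)/def2-TZVP 8.8 kcal/mol: 0.4 kcal/mol apart, within the allowance; taken as it is, the barrier at B3LYP-D3(BJ)/def2-SVP misses that at B3LYP-D3(BJ)/def2-TZVP by 2.9 kcal/mol; this step is itself among the 103 steps counted.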